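On seeing the two structures, the forecaster thought of a ring closure between a four-carbon chain of alternating double bonds and a nitrogen-oxygen double bond. As drawn, `CN(C)/[CH:5]=[CH:8]/[CH:9]=[CH2:7].C[N:4]=[O:6]>>CN(C)[C@@H:5]1[CH:8]=[CH:9][CH2:7][N:4](C)[O:6]1` closes a six-membered ring. C7-N4 forms and C5-O6 forms, and C5 bears the dimethylamino group in reactant and product alike.

What did the forecaster make of that amino group? The forecaster reasoned that it would push electron density down the chain to C7, the remote end. It thought that the empty orbital of the nitroso group would sit mainly on nitrogen. The contact between C7 and N4 should therefore carry the main interaction, and C5-O6 was expected to lag. The forecaster argued that oxygen would be the poorer electrophilic site and that C5 would have to carry positive charge as the bonds develop. One distance was accordingly guessed to be close to bonding, and the other was expected to stay long. The forecaster judged the pairing of the two molecules to be strong, so it expected a low barrier. With a low barrier and much heat released on ring formation, the transition state should lie early on the path.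

What has to be known before any of this can be checked? The names come first: partner A is `[CH2:7]=[CH:9]/[CH:8]=[CH:5]/N(C)C`, which bears C5, C7, C8 and C9, and partner B is `C[N:4]=[O:6]`, which bears N4 and O6. Then comes the geometry of the saddle point, where the reacting atoms form a ring of six atoms in the endo arrangement.

How close have C7 and N4 come? The optimised structure has C7-N4 at 1.97 Å at the transition state, against C7-N4 at 1.45 Å at the product end of the path. On this distance, the blind forecast of 2.00 Å for C7-N4 at the transition state is 0.03 Å longer than the calculated value and counts as a hit.

And the other contact? Here the calculation finds C5-O6 at 2.55 Å, to be set beside C5-O6 at 1.46 Å at the product end of the path. The blind forecast of 2.55 Å for C5-O6 at the transition state is exactly the calculated value and counts as a hit.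

A length alone says nothing about how much bonding is present, and a definition is needed: by bond order is meant the Wiberg bond order in the IAO basis, by charge the IAO charge, at B3LYP-D3(BJ)/def2-SVP. In these terms, the bond order of C7-N4 at the transition state, 0.44, is larger than that of C5-O6, 0.12. Counted as progress, C7-N4 stands at 41% of its change in bond order at the transition state, and C5-O6 stands at 11% of its change in bond order. As for the sequence, along the path C7-N4 changes before C5-O6, and the path runs in two stages through a single transition state, with no minimum between them.

Does electron density pass between the molecules? In the calculation partner A has given up 0.23 e of charge at the transition state. The orbital energies belong to the same question: the gap from the HOMO of partner B to the LUMO of partner A at B3LYP-D3(BJ)/def2-SVP, 6.0 eV, is larger than the gap from the HOMO of partner A to the LUMO of partner B at B3LYP-D3(BJ)/def2-SVP, 2.6 eV.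

Where on the path does the saddle point stand? The measure is that the two forming bonds have made 26% of their change in bond order on average at the transition state. As to its position, the blind forecast that the transition state would be early holds: this is an early transition state.

What remains is the height, and an energy needs its convention: the level is ωB97M-V/def2-TZVP//B3LYP-D3(BJ)/def2-SVP in the gas phase and the energies are given in enthalpy, unless something else is named; a barrier is counted from the separated molecules. What does it cost to bend each molecule into its shape at the saddle point? The answer is that the electronic distortion energy of partner A at B3LYP-D3(BJ)/def2-SVP in the gas phase, 11.6 kcal/mol, is larger than that of partner B, 3.0 kcal/mol. Against this stands an electronic interaction energy of -15.1 kcal/mol between the two distorted partners at the transition state at B3LYP-D3(BJ)/def2-SVP in the gas phase. Across the whole step the computed structures yield a reaction energy in enthalpy between the separate, relaxed molecules of the two sides at ωB97M-V/def2-TZVP//B3LYP-D3(BJ)/def2-SVP in the gas phase that comes to -30.9 kcal/mol. The climb itself comes out as a barrier of 10.5 kcal/mol in enthalpy above the separated molecules at ωB97M-V/def2-TZVP//B3LYP-D3(BJ)/def2-SVP in the gas phase. Regarding that height, the blind forecast of 8.0 kcal/mol for the barrier in enthalpy above the separated molecules at ωB97M-V/def2-TZVP//B3LYP-D3(BJ)/def2-SVP in the gas phase lies 2.5 kcal/mol under the calculated value.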